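Start with what is drawn on the page. The ring partner is `O=C1CC[N+:6](=[CH2:1])[N-:8]1`, a five-membered ring with two nitrogens side by side. N6 carries the formal plus charge and a double bond out to the methylene end, C1. N8 carries the formal minus charge and sits right next to the ring carbonyl group. Two ring methylene groups link N6 to the carbonyl carbon. The other partner is `CO[C:9]#[CH:3]`, a terminal alkyne. C9 carries the methoxy group through its oxygen, and C3 carries a hydrogen.

The reacting ends of the ring partner are C1 and N8, and those of the alkyne are C9 and C3, so there are two ways to join them. On the substituted carbon at carbon path, C1-C9 forms and N8-C3 forms, which gives `CO[C:9]1=[CH:3][N:8]2C(=O)CC[N:6]2[CH2:1]1`. On the substituted carbon at nitrogen path, C1-C3 forms and N8-C9 forms, which gives `CO[C:9]1=[CH:3][CH2:1][N:6]2CCC(=O)[N:8]12`. In both drawn products C1-N6 drops to a single bond and C9-C3 drops from a triple to a double bond. The methoxy-bearing carbon ends up joined to the methylene carbon in one product and to the nitrogen beside the carbonyl in the other.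

From these structures the forecaster expected C1 to be the electron-poor end of the ring partner. The forecaster reasoned that the methoxy group would push electron density onto C3. C9 would then be the electrophilic end of the alkyne. The forecaster expected the main orbital interaction to run from the filled alkyne orbital into the empty orbital of the ring partner. The forecaster argued that the largest lobes of these orbitals would sit on C1 and C3. The forecaster reasoned that matching those lobes would favour C1-C3 as the first bond and N8-C9 as the lagging second bond. The forecaster thought that the other pairing would set electrophilic C9 against electrophilic C1 and nucleophilic C3 against nucleophilic N8. The forecaster expected that the substituted carbon at nitrogen path would have the lower barrier. The forecaster guessed the size of the gap between the two barriers as well.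

Unless something else is named, barriers are counted from the separated molecules and given in electronic energy, in the gas phase, at ωB97M-V/def2-TZVP//B3LYP-D3(BJ)/def2-SVP. The blind forecast that the substituted carbon at nitrogen path would have the lower barrier holds: the barrier in electronic energy above the separated molecules at ωB97M-V/def2-TZVP//B3LYP-D3(BJ)/def2-SVP in the gas phase on the substituted carbon at nitrogen path, 6.1 kcal/mol, is lower than that on the substituted carbon at carbon path, 9.9 kcal/mol. On the size of the gap, the blind forecast of 3.0 kcal/mol for the gap by which the substituted carbon at nitrogen path would lie below the other, both barriers taken in electronic energy above the separated molecules at ωB97M-V/def2-TZVP//B3LYP-D3(BJ)/def2-SVP in the gas phase, came out 0.8 kcal/mol too small, which counts as a hit.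

Set side by side in the calculation, the barrier in electronic energy above the separated molecules at ωB97M-V/def2-TZVP//B3LYP-D3(BJ)/def2-SVP in the gas phase of the substituted carbon at nitrogen path lies 3.8 kcal/mol below that of the substituted carbon at carbon path. With these two barriers, the substituted carbon at nitrogen path is favoured over the substituted carbon at carbon path, of the paths computed. For the two products, the reaction energy in electronic energy between the separate, relaxed molecules of the two sides at ωB97M-V/def2-TZVP//B3LYP-D3(BJ)/def2-SVP in the gas phase on the substituted carbon at carbon path, -66.4 kcal/mol, and that on the substituted carbon at nitrogen path, -66.1 kcal/mol, are about the same. The level used for the geometries gives its own pair of barriers: the barrier in electronic energy above the separated molecules at B3LYP-D3(BJ)/def2-SVP in the gas phase on the substituted carbon at nitrogen path, 0.3 kcal/mol, is lower than that on the substituted carbon at carbon path, 5.8 kcal/mol.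

Next come the transition states themselves, where the bond orders are of Wiberg's kind, in the IAO basis and the charges are IAO charges, at B3LYP-D3(BJ)/def2-SVP. The transition state is early in both paths. As for the forming bonds, the mean share of their change in bond order that the two forming bonds have made at the transition state of the substituted carbon at carbon path, 27%, and that at the transition state of the substituted carbon at nitrogen path, 25%, are about the same. How evenly each pair of bonds forms is a matter of synchronicity, and the synchronicity at the transition state of the substituted carbon at carbon path, 0.80, is larger than that at the transition state of the substituted carbon at nitrogen path, 0.62. Within the pair on the substituted carbon at nitrogen path, at the transition state of the substituted carbon at nitrogen path, N8-C9 is less advanced than C1-C3.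

Now the charges on the reacting atoms. The alkyne carbons carry 0.10 e on C9 at the transition state of the substituted carbon at carbon path and -0.29 e on C3. The same two carbons carry 0.21 e on C9 at the transition state of the substituted carbon at nitrogen path and -0.35 e on C3. For the methylene end, the charge on C1 at the transition state of the substituted carbon at carbon path, -0.17 e, is more negative than that at the transition state of the substituted carbon at nitrogen path, -0.14 e. At the nitrogen beside the carbonyl, the charge on N8 at the transition state of the substituted carbon at nitrogen path, -0.36 e, is more negative than that at the transition state of the substituted carbon at carbon path, -0.29 e.

Does the barrier go along with the charge on N8 at the transition state?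

In this pair the lower barrier in electronic energy above the separated molecules at ωB97M-V/def2-TZVP//B3LYP-D3(BJ)/def2-SVP in the gas phase goes with the more negative charge on N8 at the transition state.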